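`C[CH:1]=[N+:9]=[N-:3].C[C:8]([N+](=O)[O-])=[CH2:5]`

Two bonds have to be made here: C1-C8 forms and N3-C5 forms. No bond is cut outright. The partners are `C[CH:1]=[N+:9]=[N-:3]`, a three-atom chain C1, N9, N3 with a methyl group on C1, and `C[C:8]([N+](=O)[O-])=[CH2:5]`, an alkene whose C8 carries both a methyl group and the nitro group while C5 is a plain methylene end. The product is `C[C@@H:1]1[N:9]=[N:3][CH2:5][C@@:8]1(C)[N+](=O)[O-]`. In it C1, N9, N3, C5 and C8 make up a five-membered ring, so each end of the chain has been tied to one end of the alkene. In the drawn structures C8-C5 drops to a single bond, and C1-N9 drops to a single bond as well. N9 and N3 stay joined by a double bond in the drawing, with the formal charges gone. At the transition state the reacting atoms form a ring of five atoms.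

What does a chemist want to know about such a ring closure? Does it go through in one sweep, or does something sit along the way? Where on the route does the top of the hill lie? How high is that top? And how far has each of the two new bonds come at a given place on the route?

On the overall shape, the path has a single stage. Two conventions are needed to follow the route. One concerns energies: what follows is electronic energy at B3LYP-D3(BJ)/def2-SVP in the gas phase wherever nothing else is named, with each barrier counted from the complex of the two partners. The other concerns bonding: the bond orders are of Wiberg's kind, in the IAO basis.

Now walk from the reactant end. The things to watch are the two gaps, from C1 to C8 and from N3 to C5, along with the energy. On the way up the hill, 25% into the stretch of the path in which the bonds change, the electronic energy at B3LYP-D3(BJ)/def2-SVP in the gas phase stands at 10.4 kcal/mol above the complex of the two partners; C1-C8 is 2.53 Å long (bond order 0.13), N3-C5 is 2.31 Å long (0.19).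

Next comes the question of the summit. Where does it lie? According to the calculation, the transition state lies at 44% of the stretch of the path in which the bonds change. As for its character, judged by how far the bond changes have come, the transition state is early. The height of the hill comes out as a barrier in electronic energy above the complex of the two partners at B3LYP-D3(BJ)/def2-SVP in the gas phase that comes to 13.6 kcal/mol. A second method, applied to the same geometries, returns a barrier in electronic energy above the complex of the two partners at ωB97M-V/def2-TZVP//B3LYP-D3(BJ)/def2-SVP in the gas phase that comes to 15.0 kcal/mol.

Beyond the summit the question turns to the midpoint of each new bond. For the carbon-carbon link, C1-C8 reaches half of its change at 57% of the stretch of the path in which the bonds change. For the nitrogen-carbon link, N3-C5 reaches half of its change at 53% of that stretch.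

What remains is the product end of the route. There the ring atoms are worth a look once again, both gaps and the energy, to see what the closing ring looks like near its finish. In the computed path, 96% into the stretch of the path in which the bonds change, the electronic energy at B3LYP-D3(BJ)/def2-SVP in the gas phase stands at 19.5 kcal/mol below the complex of the two partners; C1-C8 is 1.72 Å long (bond order 0.86), N3-C5 is 1.57 Å long (0.94).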